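How high is the climb when this ring falls apart, and what does its transition state look like: `CC[n:5]1[n:7][cH:9][n:1][n:6]1>>CC[N-:5][N+:7]#[CH:9].[N:1]#[N:6]`?

Start with the first thought of a forecaster who had nothing but the structures in view. The forecaster pictured the intact ring as far better stabilised than the open dipole it would become.

As drawn, from left to right, this step is a loss of dinitrogen from a 2-substituted tetrazole to a nitrile imine.

Read the drawing with me before we go on, atom by atom. The ring has five members: N5, which carries the ethyl group, then N7, C9, N1 and N6, and back to N5. C9 bears the one hydrogen of the ring. Two ring bonds break, C9-N1 and N5-N6. N1 and N6 leave as dinitrogen, joined by a triple bond. N5, N7 and C9 stay behind as an open chain, with a triple bond between C9 and N7, a positive formal charge on N7 and a negative one on N5.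

Now back to the forecaster, and keep in mind that what comes next is all expectation. The forecaster reasoned that energy would have to be spent on dismantling the ring before any gain from dinitrogen arrived. It expected the ethyl group on N5 to do little beyond easing the negative charge slightly. It expected no help at C9, for want of a conjugating substituent there. The step should also be uphill in electronic energy. For that reason the transition state should lie on the product side and be late, with both breaking bonds considerably stretched. The forecaster mistook C9-N1 for the weaker bond in the ring, though such a C-N bond is normally stronger than an N-N bond like N5-N6, and reasoned that the growing triple bond to N7 would assist the rupture of C9-N1. N5-N6 should stretch less, because N5 would have to accommodate the negative charge.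

Let us turn to the calculation, one question at a time. Before any energy, we need the conventions: here the level is ωB97M-V/def2-TZVP//B3LYP-D3(BJ)/def2-SVP in the gas phase, energies are told in electronic energy and a barrier is measured from the minimum at the reactant end of the path, save where something else is named. The first thing to settle is the kind of path, and the path runs in one stage.

Take the energies next. Across the whole step the calculation gives a reaction energy of 25.6 kcal/mol at ωB97M-V/def2-TZVP//B3LYP-D3(BJ)/def2-SVP in the gas phase, in electronic energy, between the minima at the two ends of the path. For the climb to the saddle point you get a barrier of 53.0 kcal/mol at ωB97M-V/def2-TZVP//B3LYP-D3(BJ)/def2-SVP in the gas phase, in electronic energy, above the minimum at the reactant end of the path. The blind forecast of 46.0 kcal/mol for the barrier in electronic energy above the minimum at the reactant end of the path at ωB97M-V/def2-TZVP//B3LYP-D3(BJ)/def2-SVP in the gas phase was 7.0 kcal/mol too low.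

Watch the ring bonds now, and follow each one from the drawn ring to the saddle point. The optimised ring has C9-N1 measuring 1.35 Å at the reactant end of the path and N5-N6 measuring 1.33 Å. Opening that ring, the saddle point has C9-N1 measuring 1.80 Å at the transition state. The forecast of 2.15 Å for C9-N1 was 0.35 Å too long. For the other breaking bond the same structure has N5-N6 measuring 2.22 Å. The forecast of 1.95 Å for N5-N6 was 0.27 Å too short.

Lengths are one measure, and bond orders are another: by bond order is meant the Wiberg bond order in the IAO basis, by charge the IAO charge, at B3LYP-D3(BJ)/def2-SVP. Look at the two breaking bonds in these terms, and you find C9-N1 with a bond order of 0.53 at the transition state and N5-N6 with a bond order of 0.30. The bonds inside the two fragments show C9-N7 with a bond order of 1.89, N6-N1 with a bond order of 2.54 and N7-N5 with a bond order of 1.48.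

Then there is the motion that carries the molecule across the saddle point, which comes with a single imaginary frequency of 479i cm-1. C9-N1 makes up 90% of the stretching of the two breaking bonds in the imaginary mode, and N5-N6 makes up 10% of the stretching of the two breaking bonds in the imaginary mode.

Now ask how far each breaking bond has travelled on its way to the product. C9-N1 has made 62% of its change in bond order at the transition state, and N5-N6 has made 77% of its change in bond order. Along the path N5-N6 changes before C9-N1. On average the two breaking bonds stand at 70% of their change in bond order at the transition state, with a synchronicity of 0.89 at the transition state.

On the look of the saddle point as a whole: the blind forecast that the transition state would be late holds: the transition state is late.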